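`CC(C)/[CH:7]=[S+:4]/[O-:6].CCC[CH:1]=[CH2:5]`

What does a cyclopropyl group in place of a propyl group on C1 of the alkene do to the barrier? The propyl member, as drawn, is `CC(C)/[CH:7]=[S+:4]/[O-:6].CCC[CH:1]=[CH2:5]>>CCC[C@@H:1]1[O:6][S:4][C@H:7](C(C)C)[CH2:5]1`. The dipole `CC(C)/[CH:7]=[S+:4]/[O-:6]` bears an isopropyl group on C7, with S4 between C7 and O6. The alkene `[CH2:5]=[CH:1]CCC` has a bare methylene end at C5 and the propyl group on C1, and `[CH2:5]=[CH:1]C1CC1` carries a cyclopropyl group on C1. Two bonds form, C7-C5 and O6-C1, closing a five-membered ring, while C7-S4 and C5-C1 each drop to a single bond. The varied group therefore sits directly on an atom of a new bond.

The forecaster reasoned that positive character would build on C1 in the transition state. It expected the bent ring bonds of the cyclopropyl group to delocalize that charge better than a propyl chain could. The forecaster argued that the cyclopropyl group would also raise the highest occupied orbital of the alkene. It expected the size of the ring to use up part of this advantage. The forecaster concluded that the cyclopropyl member would have the lower barrier, and it guessed a number for the gap.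

The level is ωB97M-V/def2-TZVP//B3LYP-D3(BJ)/def2-SVP in the gas phase and the energies are given in electronic energy, unless something else is named; a barrier is counted from the separated molecules. The members are compared by their endo transition states, and the exo ones are left out. Now the direction of the effect. The blind forecast that the cyclopropyl member would have the lower barrier does not hold: the barrier in electronic energy above the separated molecules at ωB97M-V/def2-TZVP//B3LYP-D3(BJ)/def2-SVP in the gas phase for the propyl member, 17.3 kcal/mol, is lower than that for the cyclopropyl member, 20.1 kcal/mol. In the calculation, the barrier in electronic energy above the separated molecules at ωB97M-V/def2-TZVP//B3LYP-D3(BJ)/def2-SVP in the gas phase of the propyl member lies 2.8 kcal/mol below that of the cyclopropyl member. The blind forecast of 1.5 kcal/mol for the gap by which the cyclopropyl member would lie below the other, both barriers taken in electronic energy above the separated molecules at ωB97M-V/def2-TZVP//B3LYP-D3(BJ)/def2-SVP in the gas phase, came out 4.3 kcal/mol too large.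

Next come the two transition states. Bond orders are Wiberg bond orders in the IAO basis, at B3LYP-D3(BJ)/def2-SVP. The varied group stands on C1. The bond to ask about next is O6-C1, and then C7-C5 at the methylene end. The optimised structures show lengths of 2.17 Å for C7-C5 and 2.34 Å for O6-C1 at the transition state of the propyl member, and lengths of 2.11 Å for C7-C5 and 2.34 Å for O6-C1 at the transition state of the cyclopropyl member. The two members are about the same in the O6-C1 distance, the share of its change in bond order that C7-C5 has made and the share of its change in bond order that O6-C1 has made, all at the transition state. For the bond at the methylene end, C7-C5 at the transition state of the cyclopropyl member, 2.11 Å, is shorter than that bond at the transition state of the propyl member, 2.17 Å. Setting the two new bonds of one structure against each other, at the transition state of the cyclopropyl member, O6-C1 is less advanced than C7-C5. Along the path, the transition state is early in both members.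

The step ends in the rings `CCC[C@H]1C[C@@H](C(C)C)SO1` and `CC(C)[C@H]1C[C@@H](C2CC2)OS1`. For these two ends, the reaction energy in electronic energy between the separate, relaxed molecules of the two sides at ωB97M-V/def2-TZVP//B3LYP-D3(BJ)/def2-SVP in the gas phase for the cyclopropyl member, -37.3 kcal/mol, is higher than that for the propyl member, -38.9 kcal/mol. A second pair of barriers stands beside the first: the barrier in electronic energy above the separated molecules at B3LYP-D3(BJ)/def2-SVP in the gas phase for the cyclopropyl member, 8.1 kcal/mol, is higher than that for the propyl member, 6.3 kcal/mol.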